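Start with what sits around the reacting atoms in `CC(=O)OC[c:1]1cc[c:3]([O:10][CH2:2][CH:6]=[CH2:4])[cH:5][cH:7]1>>CC(=O)OC[C:1]1=[CH:7][C@@H:5]([CH2:4][CH:6]=[CH2:2])[C:3](=[O:10])C=C1`. On the left, C3 of the benzene ring carries O10, and O10 carries the allyl chain, with C2 bound to oxygen and a double bond between C6 and C4. Next to C3 stands C5, a ring carbon with one hydrogen. Across the ring from C3, C1 carries the acetoxymethyl group.

Which bonds change? C5-C4 forms and O10-C2 breaks. On the right, C3-O10 rises to a double bond. C2-C6 rises to a double bond, and C6-C4 drops to a single bond. As drawn, from left to right, this step is a Claisen-type [3,3]-sigmatropic rearrangement of an allyl vinyl or allyl aryl ether, sulfide or amine. At the saddle point, the six atoms of the ring in which the bonds form and break lie roughly as in the boat form of cyclohexane.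

What might you predict from the drawing alone? The forecaster reasoned that giving up the benzene ring would be the main cost. It expected the new carbonyl and the new carbon-carbon bond to pay back part of that cost. It concluded that the dienone would still lie above the ether. The forecaster assumed that the acetoxymethyl group would take no part. The forecaster reasoned that the boat would add an eclipsing penalty to the barrier of a chair path.

Let us settle the terms: the level is ωB97M-V/def2-TZVP//B3LYP-D3(BJ)/def2-SVP in the gas phase, the energies are given in electronic energy and a barrier is counted from the reactant at its lowest located minimum, unless something else is named. How high is the climb? The calculation gives a barrier of 45.6 kcal/mol in electronic energy above the reactant at its lowest located minimum at ωB97M-V/def2-TZVP//B3LYP-D3(BJ)/def2-SVP in the gas phase. The blind forecast of 38.0 kcal/mol for the barrier in electronic energy above the reactant at its lowest located minimum at ωB97M-V/def2-TZVP//B3LYP-D3(BJ)/def2-SVP in the gas phase turned out 7.6 kcal/mol too low.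

Now move the zero, and the same saddle point has a barrier of 44.9 kcal/mol in electronic energy above the minimum at the reactant end of the path at ωB97M-V/def2-TZVP//B3LYP-D3(BJ)/def2-SVP in the gas phase.

Next, keep the geometries and change the method: on the geometries optimised at B3LYP-D3(BJ)/def2-SVP, the saddle point's and those of the minima on both sides, the barrier in electronic energy above the reactant at its lowest located minimum in the gas phase comes to 38.2 kcal/mol at B3LYP-D3(BJ)/def2-SVP, 47.2 kcal/mol at M06-2X/def2-TZVP, 47.0 kcal/mol at ωB97X-D/def2-SVP, 45.3 kcal/mol at ωB97X-D/def2-TZVP and 45.6 kcal/mol at ωB97M-V/def2-TZVP. You can set these figures against the method that made the geometries. In electronic energy in the gas phase, the change from B3LYP-D3(BJ)/def2-SVP to M06-2X/def2-TZVP//B3LYP-D3(BJ)/def2-SVP raises the barrier, counted from the reactant at its lowest located minimum, by 9.0 kcal/mol. Next, in electronic energy in the gas phase, the change from B3LYP-D3(BJ)/def2-SVP to ωB97X-D/def2-SVP//B3LYP-D3(BJ)/def2-SVP raises the barrier, counted from the reactant at its lowest located minimum, by 8.8 kcal/mol. Then in electronic energy in the gas phase, the change from B3LYP-D3(BJ)/def2-SVP to ωB97X-D/def2-TZVP//B3LYP-D3(BJ)/def2-SVP raises the barrier, counted from the reactant at its lowest located minimum, by 7.1 kcal/mol.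

What does a surrounding continuum do? Going from the gas phase to a conductor-like polarizable continuum model of toluene at B3LYP-D3(BJ)/def2-SVP, in electronic energy, lowers the barrier, counted from the reactant at its lowest located minimum, by 1.3 kcal/mol. Then going from the gas phase to the SMD (solvation model based on density) continuum model of toluene at B3LYP-D3(BJ)/def2-SVP, in electronic energy, moves the barrier, counted from the reactant at its lowest located minimum, by 0.8 kcal/mol: the two values count as about the same. Another medium comes next: going from the gas phase to a conductor-like polarizable continuum model of acetonitrile at B3LYP-D3(BJ)/def2-SVP, in electronic energy, lowers the barrier, counted from the reactant at its lowest located minimum, by 2.5 kcal/mol. And its partner model: going from the gas phase to the SMD (solvation model based on density) continuum model of acetonitrile at B3LYP-D3(BJ)/def2-SVP, in electronic energy, lowers the barrier, counted from the reactant at its lowest located minimum, by 1.8 kcal/mol.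

Where does the step lead? The path shows a reaction energy that comes to 11.0 kcal/mol in electronic energy between the minima at the two ends of the path at ωB97M-V/def2-TZVP//B3LYP-D3(BJ)/def2-SVP in the gas phase. The geometry's own method brings a reaction energy that comes to 12.7 kcal/mol in electronic energy between the minima at the two ends of the path at B3LYP-D3(BJ)/def2-SVP in the gas phase. The step also has a reaction energy that comes to 8.8 kcal/mol in electronic energy between the reactant and the product, each at its lowest located minimum at ωB97M-V/def2-TZVP//B3LYP-D3(BJ)/def2-SVP in the gas phase. The blind forecast of 11.0 kcal/mol for the reaction energy in electronic energy between the reactant and the product, each at its lowest located minimum at ωB97M-V/def2-TZVP//B3LYP-D3(BJ)/def2-SVP in the gas phase turned out 2.2 kcal/mol too high.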